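`F/[CH:2]=[CH:1]/[CH:5]=[CH2:6].O=C1C=C(Cl)C(=O)[CH:8]=[CH:9]1`

In both reactions the diene carries one group on its terminal carbon C2, and the partner is the same chloroquinone `O=C1[CH:9]=[CH:8]C(=O)C(Cl)=C1`. The fluoro member starts from `[CH2:6]=[CH:5]/[CH:1]=[CH:2]/F`, the methyl member from `[CH2:6]=[CH:5]/[CH:1]=[CH:2]/C`. C2 gains a bond to C8 and the methylene end C6 gains a bond to C9, so the varied group stands directly on a reacting atom. The chlorine stands on the other ring double bond, on neither C8 nor C9. The reacting atoms form a ring of six atoms at the transition state, in an endo arrangement for both members.

The forecaster expected the methyl group to be a mild donor that raises the diene's occupied frontier orbital. The forecaster reasoned that the fluoro group would lower that orbital through its inductive pull. It argued that the dipole of the carbon-fluorine bond and repulsion from the fluorine lone pairs should oppose the close endo approach. The forecaster concluded that the methyl diene should have the lower barrier, and that the gap should come mostly from the difference in donor strength. It guessed the size of that gap as well.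

For the energies, barriers are counted from the separated molecules; unless something else is named they are given in electronic energy, in the gas phase, at ωB97M-V/def2-TZVP//B3LYP-D3(BJ)/def2-SVP. The blind forecast that the methyl member would have the lower barrier holds: the barrier in electronic energy above the separated molecules at ωB97M-V/def2-TZVP//B3LYP-D3(BJ)/def2-SVP in the gas phase for the methyl member, 10.7 kcal/mol, is lower than that for the fluoro member, 13.3 kcal/mol. On the size of the difference, the blind forecast of 2.5 kcal/mol for the gap by which the methyl member would lie below the other, both barriers taken in electronic energy above the separated molecules at ωB97M-V/def2-TZVP//B3LYP-D3(BJ)/def2-SVP in the gas phase, came out 0.1 kcal/mol too small, which counts as a hit. Member against member, the barrier in electronic energy above the separated molecules at ωB97M-V/def2-TZVP//B3LYP-D3(BJ)/def2-SVP in the gas phase of the fluoro member lies 2.6 kcal/mol above that of the methyl member.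

The transition states are read through bond orders: the bond orders are of Wiberg's kind, in the IAO basis, at B3LYP-D3(BJ)/def2-SVP. The varied group stands on C2, and the new bond at that atom is C2-C8. The two members are about the same in the mean share of their change in bond order that the two forming bonds have made and the share of its change in bond order that C2-C8 has made, all at the transition state. The other new bond, C6-C9, closes at the methylene end of the diene. At this bond, the share of its change in bond order that C6-C9 has made at the transition state of the fluoro member, 40%, is smaller than that at the transition state of the methyl member, 48%. Within the methyl member, C6-C9 is further along than C2-C8 at the transition state of the methyl member. How evenly do the two new bonds change? The synchronicity at the transition state of the methyl member, 0.67, is smaller than that at the transition state of the fluoro member, 0.85. As for the place on the path, the transition state is early in both members.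

The step ends in `O=C1C(Cl)=CC(=O)[C@H:9]2[CH2:6][CH:5]=[CH:1][C@@H:2](F)[C@@H:8]12` for the fluoro member and `C[C@@H:2]1[CH:1]=[CH:5][CH2:6][C@@H:9]2C(=O)C=C(Cl)C(=O)[C@H:8]12` for the methyl member, and C1-C5 rises to a double bond in each, while C1-C2, C5-C6 and C8-C9 drop to single bonds. Between the two ends of the step, the reaction energy in electronic energy between the separate, relaxed molecules of the two sides at ωB97M-V/def2-TZVP//B3LYP-D3(BJ)/def2-SVP in the gas phase for the fluoro member, -45.5 kcal/mol, is lower than that for the methyl member, -42.3 kcal/mol. Finally, the barrier in electronic energy above the separated molecules at B3LYP-D3(BJ)/def2-SVP in the gas phase for the fluoro member, 6.3 kcal/mol, is higher than that for the methyl member, 3.1 kcal/mol.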